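`C=C(/[C:3](C)=[CH:7]\O)[NH:1]C`

The bonds in question are N1-C7, which has to be made, and C3-C7, which has to give up its double bond: `C=C(/[C:3](C)=[CH:7]\O)[NH:1]C>>C=C1[C-:3](C)[C@@H:7](O)[N@@H+:1]1C`. The bonds that change in this step: a carbon-nitrogen bond forms and a carbon-carbon double bond becomes a single bond; the members of its class, steps that start from one molecule, drawn from a public data set and recomputed here, share this pattern. For the class it counts which bonds change and which of them share an atom, nothing else in the molecule; no member has more than 10 non-hydrogen atoms.

The reactant is an open chain, a diene with four carbons in a row. At one end stands a methylene group, double-bonded to an unlabelled carbon that also carries N1. N1 is an amine nitrogen with one hydrogen and one methyl group. The unlabelled carbon is single-bonded to C3, which bears a methyl group and is double-bonded to C7 at the other end of the diene. C7 bears one hydrogen and a hydroxyl group. Between N1 and C7 lie two carbons, the unlabelled one and C3. In this step N1-C7 forms and C3-C7 drops to a single bond. The product is a four-membered ring of one nitrogen and three carbons, with the methylene group outside the ring. N1 now bears a formal positive charge, C3 bears a formal negative charge, and C7 is a ring carbon with its hydrogen and hydroxyl group.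

One level throughout, B3LYP-D3(BJ)/def2-SVP, gas phase, geometries and harmonic frequencies included; in this class one molecule passes through the saddle point; each barrier is taken from the minimum at the reactant end of the path. No vibration is ever at rest; what all of them keep at absolute zero is the zero-point energy, and its change enters the barrier. In electronic energy the barrier is 63.6 kcal/mol, with zero-point energy 61.1 kcal/mol: this step's correction comes to -2.5 kcal/mol. 77 of this class's steps give a median correction of -2.0 kcal/mol; their middle four fifths span -2.7 kcal/mol to -1.3 kcal/mol; the step told here lies inside that range. Taking 2.0 kcal/mol off the electronic barrier of each of these steps gave the one with zero-point energy to within 0.7 kcal/mol in at least four cases in five: the margin to keep. Tried on this step: 63.6 kcal/mol with 2.0 kcal/mol taken off comes to 61.6 kcal/mol; the calculation gives 61.1 kcal/mol: 0.5 kcal/mol off, inside the margin.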